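`Cc1cccc([C:1]([C@H]2CCCc3cccnc32)=[O:4])c1.[MnH:7]<-1<-2(<-[C-]#[O+])(<-[C-]#[O+])<-[P:6](C)(C)CC[NH:8]1CC[P:2]2(C)C`

Next to Mn7 sit the ligands that carry this step, and among them is a single hydrogen, H7, bonded straight to the metal. Here is the step, with the ketone and the manganese hydride complex on the left: `Cc1cccc([C:1]([C@H]2CCCc3cccnc32)=[O:4])c1.[MnH:7]<-1<-2(<-[C-]#[O+])(<-[C-]#[O+])<-[P:6](C)(C)CC[NH:8]1CC[P:2]2(C)C>>Cc1cccc([C@@H:1]([C@H]2CCCc3cccnc32)[O-:4])c1.[Mn+:7]<-1<-2(<-[P:6](CC[NH:8]1CC[P:2]2(C)C)(C)C)(<-[C-]#[O+])<-[C-]#[O+]`

In the starting complex Mn7 holds two carbon monoxide ligands and an amine pincer with two dimethylphosphino arms. Phosphorus atoms P2 and P6 end those arms, and each arm reaches the amine nitrogen N8 through an ethane bridge. N8 keeps its own hydrogen, H8. The partner is a ketone, with its carbonyl C1-O4 flanked by a methylphenyl ring and by a saturated ring fused to a pyridine. The pyridine nitrogen carries no bond to the metal in the drawing. In kind, the step is a hydride transfer from manganese to a carbonyl carbon, which gives an ion pair. By the drawing, C1-H7 forms, and Mn7-H7 breaks. In the drawn product, O4 carries the negative charge, Mn7 carries the positive charge, and C1 has become a stereocentre next to the one already on the saturated ring. Behind the coordinates and energies stands a neural network potential, OrbMol v2.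

The drawing leaves several things open. Do the partners sit apart at the outset? How far has the hydrogen travelled at the top of the step? Does H8 take part on the way? Does the pincer keep its grip on the metal? Does H7 really leave Mn7? And what does the whole step cost?

Begin with the reactant form. The two molecules form a single complex at the start. No bond lengths are given for the start and the end, as too few were checked.

Now take the transition state. C1-H7 is 1.60 Å in the transition state, and at the transition state Mn7-H7 is 1.75 Å. At the saddle point O4···H8 stands at 1.95 Å, and N8-H8 stands at 1.03 Å at the saddle. At the transition state O4-C1 measures 1.25 Å. On the pincer, the figures run as follows. At the saddle point Mn7-N8 is 2.13 Å, and at the transition state Mn7-P6 stands at 2.27 Å. Mn7-P2 comes to 2.24 Å in the transition state.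

Then comes the product form. At the end H7 still bridges to Mn7, a contact that is not drawn. At the end H8 is still on N8 and holds O4, and the two ions lie together as a pair.

That leaves the energies. OrbMol v2 approximates ωB97M-V/def2-TZVPD; a small network taught at that level on similar steps corrected the electronic energies. All three points were computed as singlets. Counting starts at the starting minimum, with gas-phase electronic energy. The forward step carries an activation barrier of 13.6 kcal/mol. Only one starting conformer and arrangement of the partners was followed. Counted from the start, the final form is 11.1 kcal/mol higher. The ion pair returns to the start over a barrier that comes to 2.5 kcal/mol for the way back. The electronic energies hold no zero-point energy, while a hydrogen moves in this step. In one direction, forward or back, the barrier is near the error of the method.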